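Take the reaction as you see it drawn: `[N-:8]=[N+:6]=[O:5].COc1ccccc1C[C:3]#[CH:2]>>COc1ccccc1C[c:3]1[o:5][n:6][n:8][cH:2]1`. As drawn, from left to right, this step is a 1,3-dipolar cycloaddition of nitrous oxide to an alkyne.

Which groups sit on the reacting atoms? The nitrous oxide is a chain of three atoms with nothing else attached: O5 at one end, N6 in the middle with the formal positive charge, and N8 at the other end with the formal negative charge. And the alkyne? C2 is its terminal carbon and bears one hydrogen. C3 bears a methylene group, which links it to a benzene ring, and a methoxy group stands on the ring carbon next to that link.

Which bonds change? Two new bonds form: O5-C3 forms between the oxygen end and the substituted alkyne carbon, and N8-C2 forms between the nitrogen end and the terminal carbon. The triple bond of the alkyne is lost. At the saddle point the reacting atoms form a ring of five atoms. What is new in the product? A ring closed by those two bonds, in which C3 now bears O5 and the methylene group, and C2 bears N8 and its hydrogen.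

B3LYP-D3(BJ)/def2-SVP, gas phase, for energies, geometries and harmonic frequencies alike; in this class two molecules meet at the saddle point, and both barriers count from the separated molecules. The energy that vibrations keep at absolute zero, the zero-point energy, differs between starting point and saddle point: that difference is added to the electronic barrier. This step's correction, +0.5 kcal/mol, is the barrier with zero-point energy, 22.2 kcal/mol, less the electronic barrier, 21.7 kcal/mol. 119 steps counted for the class: a median correction of +0.6 kcal/mol, four in five between +0.5 kcal/mol and +0.7 kcal/mol; this step's correction lies at the lower end of that range. To estimate a further step of this class, add 0.6 kcal/mol to its electronic barrier and expect to be within 0.1 kcal/mol, as for at least four in five counted steps. Here: 22.3 kcal/mol by the sum, 22.2 kcal/mol by the calculation: 0.1 kcal/mol apart, inside the margin.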